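`C=C[C:8](C(=O)OC)=[N+:1]=[N-:4].C[C:6]#[C:2]CO>>C=C[C@@:8]1(C(=O)OC)[N:1]=[N:4][C:2](CO)=[C:6]1C`

`C=C[C:8](C(=O)OC)=[N+:1]=[N-:4].CO[C:2]#[C:6]C>>C=C[C@@:8]1(C(=O)OC)[N:1]=[N:4][C:2](OC)=[C:6]1C`

The two reactions drawn here belong to one class: read from left to right, each is a 1,3-dipolar cycloaddition of a diazo compound to an alkyne.

The single change between the two structures lies on C2 of the alkyne: the hydroxymethyl member carries a hydroxymethyl group there, bonded through its carbon, and the methoxy member carries a methoxy group, bonded through its oxygen. C2 is a reacting atom: it gains a bond, and the changed group stands directly on it. The other alkyne carbon, C6, bears a methyl group in both members. The diazo partner is the same molecule in both: its carbon C8 bears a vinyl group and a methyl ester group, N1 is the central nitrogen and N4 the terminal one. Two bonds form, C8-C6 and N4-C2, and no bond breaks as drawn. C8-N1, a double bond in the diazo compound, drops to a single bond, and C6-C2, the triple bond of the alkyne, becomes a double bond. Each product is a five-membered ring of C8, N1, N4, C2 and C6, with N1 and N4 joined by a double bond. In the ring, C8 is a saturated carbon that keeps the vinyl and ester groups, C6 keeps its methyl group, and C2 keeps the hydroxymethyl group in the one product and the methoxy group in the other.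

At 1.0 kcal/mol or less a gap counts as too close to call; both levels use one set of geometries, optimised at B3LYP-D3(BJ)/def2-SVP; the numbers compared are electronic energies in the gas phase; either member's barrier starts from the separated molecules. For the hydroxymethyl member the barrier at M06-2X/def2-TZVP is 22.8 kcal/mol, for the methoxy member it is 25.3 kcal/mol; the hydroxymethyl member's is the lower by 2.5 kcal/mol. At ωB97M-V/def2-TZVP, the hydroxymethyl member has a barrier of 20.3 kcal/mol and the methoxy member one of 22.4 kcal/mol; the hydroxymethyl member's is the lower by 2.1 kcal/mol. Going from M06-2X/def2-TZVP to ωB97M-V/def2-TZVP, the barrier of the hydroxymethyl member moves by -2.5 kcal/mol, that of the methoxy member by -2.9 kcal/mol: the gap (the methoxy member's barrier less the hydroxymethyl member's) goes from +2.5 kcal/mol to +2.1 kcal/mol and so moves by 0.4 kcal/mol. Taking the counted pairs of the class together, 412 pairs of 386 reactions, the sizes of the moves have these medians: 1.7 kcal/mol for a barrier, 0.2 kcal/mol for a gap; for eight of ten gaps the move is 0.5 kcal/mol or less; counted over the 314 pairs whose gap is called at M06-2X/def2-TZVP: the same order at ωB97M-V/def2-TZVP in 297, the other order in none, too close to call in 17; the count takes in this pair too. If a further pair of this class is in question, take the gap at M06-2X/def2-TZVP as the estimate of the gap at ωB97M-V/def2-TZVP, usually to within 0.5 kcal/mol; a barrier by itself moves by 1.7 kcal/mol in the median, at least twice as far as a gap (0.2 kcal/mol); what is counted is what the change of level does to a pair's gap, not the error of either level. This pair's gap moves by 0.4 kcal/mol, within the allowance of 0.5 kcal/mol; the hydroxymethyl member has the lower barrier at M06-2X/def2-TZVP and at ωB97M-V/def2-TZVP alike: the order holds.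

How often such an estimate holds was counted on some computed cases of the class; for further cases it may hold less often.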